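Begin at the reactant end of the path, before any bond has started to change, and take the reaction as drawn: `O=[N+]([O-])c1cccc([C@@H:6]2[CH2:5][CH:3]=[N:8]2)c1>>O=[N+]([O-])c1cccc(/[CH:6]=[N:8]\[CH:3]=[CH2:5])c1`. As drawn, from left to right, this step is a four-electron ring opening of a 1-azetine.

What do you have in front of you at the start? The reactant, `O=[N+]([O-])c1cccc([C@@H:6]2[CH2:5][CH:3]=[N:8]2)c1`, holds a four-membered ring. Walk round it with me: C6 is joined to C5, C5 to C3, C3 to N8 by a double bond, and N8 back to C6 by a single bond.

What does each of these atoms bear? C5 is a methylene carbon with two hydrogens. C3 carries one hydrogen and is the carbon end of the carbon-nitrogen double bond. N8 has no substituent at all, only its ring bonds. C6 carries one hydrogen and a benzene ring, and it is the stereocentre of the molecule as drawn. That benzene ring carries a nitro group, meta to the ring carbon that holds C6. So the one substituent on the reacting atoms stands on C6, and you find C5 and N8 right next to it.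

And at the other end of the path? The product, `[CH2:5]=[CH:3]/[N:8]=[CH:6]\c1cccc([N+](=O)[O-])c1`, is an open chain on that same benzene ring. Read along it from the ring: C6, with its hydrogen, is double-bonded to N8; N8 is single-bonded to C3; C3, with its hydrogen, is double-bonded to C5, which is now a terminal methylene carbon. The four-membered ring is gone.

Which bonds change between these two ends? C5-C6 breaks, and that one lost bond opens the ring. C5-C3, a single bond in the reactant, rises to a double bond. N8-C6, also single in the reactant, rises to a double bond. C3-N8 drops to a single bond. Count the double bonds of the chain and you get two, where the four-membered ring had one. The nitro group and the benzene ring stay as drawn on both sides.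

Now, where between these two ends does the saddle point lie?

Counted from the minimum at the reactant end of the path, the energies are electronic, at B3LYP-D3(BJ)/def2-SVP in the gas phase; how far a bond has come is measured by the share made of its change in Wiberg bond order from end to end of the path. This step's barrier is 34.5 kcal/mol and its reaction energy -6.9 kcal/mol. The saddle point in numbers: C5-C6 2.16 Å (bond order 0.53). At the saddle point the breaking bond has come 47% of its way; its class, 284 steps computed alike, has a median of 46%, with eight of ten from 44% to 50%: this step lies inside that span. Cut in two at their median reaction energy, -6.2 kcal/mol, these steps part so: the more downhill half has its saddle points at a median of 45%, the other half at 47%: in this class the bonds have come less far at the saddle points of the more downhill steps; this step is of the more downhill half. Three classes, computed alike and ordered by their median reaction energies, each with that median and, behind it, the median of how far the bonds have come at its saddle points: 149 steps of the kind a 1,3-dipolar cycloaddition of a nitrile imine to an alkyne: -107.9 kcal/mol, 15%; 120 steps of the kind a propargyl Claisen-type [3,3]-sigmatropic rearrangement to an allene: -24.9 kcal/mol, 38%; this step's own class, 284 steps: -6.2 kcal/mol, 46%.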